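What has to happen to the bonds in `C[C@@]12C[C@@H]1[O:1][C@@H:5]2[CH3:3]>>C[C@@]12C[C@@H]1[O+:1]=[C-:5]2.[CH4:3]`, and how far does the barrier of this step move between two kinds of calculation?

One bond has to be made and two have to be broken: C3-H5 forms, C5-H5 breaks and C3-C5 breaks. In the same step, C5-O1 rises to a double bond. A class means here the same pattern of bonds that form, break or change their order, between the same elements; its members are steps of two public data sets, computed anew.

Take the reactant, `[CH3:3][C@H:5]1[O:1][C@H]2C[C@]21C`, atom by atom. It is a bicyclic ether with five ring atoms, and its two rings share one carbon-carbon bond. The four-membered ring holds O1, C5 and the two shared carbons; the three-membered ring holds those two shared carbons and a methylene carbon. O1 is bonded to C5 and to one shared carbon, which bears a hydrogen. The other shared carbon bears a methyl group that takes no part in the bond changes, and it is the ring neighbour of C5. C5 has four partners: O1, that methyl-bearing ring carbon, H5 and the methyl carbon C3.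

H5 and C3 therefore start out on the same carbon, and they leave it as one molecule. That molecule is methane, `[CH4:3]`, in which C3 bears the former H5 and three further hydrogens. The other product, `C[C@]12[C-:5]=[O+:1][C@H]1C2`, has both rings of the skeleton. What is new in it sits at two atoms: C5 bears no hydrogen and no methyl group, only its links to O1 and the ring carbon, and it carries a formal negative charge, while O1 carries a formal positive charge.

Counted from the minimum at the reactant end of the path: electronic energies, gas phase, geometries from B3LYP-D3(BJ)/def2-SVP throughout. This step's barrier is 87.5 kcal/mol at B3LYP/def2-SVP and 87.7 kcal/mol at B3LYP-D3(BJ)/def2-SVP: it moves by +0.2 kcal/mol. Over 223 steps of the class, computed alike, that change has a median of -0.3 kcal/mol; its middle eight tenths run from -0.6 kcal/mol to +0.2 kcal/mol: this step lies at the upper edge of that span. The class's median move, -0.3 kcal/mol, is small: what counts on a next step of this class computed alike is the allowance: the barrier at B3LYP/def2-SVP with the median added came within 0.5 kcal/mol of the barrier at B3LYP-D3(BJ)/def2-SVP in eight of ten or more of these steps. For this step the sum is 87.2 kcal/mol and the barrier at B3LYP-D3(BJ)/def2-SVP 87.7 kcal/mol: 0.5 kcal/mol apart, within the allowance; without the median added the miss is 0.2 kcal/mol; this step is itself among the 223 steps counted.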